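The bonds that have to be made and broken are named by the atom labels of the reaction as drawn: `c1ccc([N-:2][N+:4]#[CH:5])cc1.COC[C:7]#[N:9]>>COC[c:7]1[n:2](-c2ccccc2)[n:4][cH:5][n:9]1`. The step drawn here, read from left to right, is a 1,3-dipolar cycloaddition of a nitrile imine to a cyano group. One molecule is the nitrile imine: a phenyl group stands on N2, which carries a formal negative charge; N2 is singly bonded to N4, which carries a formal positive charge; and N4 is triply bonded to C5, which bears one hydrogen. The other molecule is methoxyacetonitrile, in which the cyano carbon C7 is triply bonded to N9 and singly bonded to a methylene group that carries the methoxy group. Two bonds form, C5-N9 and N2-C7, and none breaks. The triple bonds C5-N4 and N9-C7 each become a bond of the product's ring. That ring has five atoms: C7, N2, N4, C5 and N9. In the product, the phenyl group stands on N2, the methoxymethyl group stands on C7, and the hydrogen stands on C5. Nothing was optimised in a solvent model: the gas-phase geometries are kept, and the energy in such a model is computed on them as they are; all barriers rest on electronic energies from B3LYP-D3(BJ)/def2-SVP; as its zero a barrier has the separated molecules. This step's barrier stands at 3.1 kcal/mol in the gas phase and at 6.7 kcal/mol in a conductor-like polarizable continuum model of acetonitrile, a shift of +3.6 kcal/mol with the change of medium. With 48 steps of this class counted, eight of ten shifts lie from +2.2 kcal/mol to +4.7 kcal/mol, around a median of +3.7 kcal/mol; this step belongs to those counted and lies within that span. Turning to a further step of this class, to get the barrier in the conductor-like model of acetonitrile, add 3.7 kcal/mol to the one in the gas phase; the margin on that is 1.5 kcal/mol (so far does the span reach from its median); what the margin covers is the shift's spread among the counted steps, not a model's error. Worked through for this step, 3.1 kcal/mol plus 3.7 kcal/mol equals 6.8 kcal/mol; in the conductor-like model of acetonitrile the calculation finds 6.7 kcal/mol, a distance of 0.1 kcal/mol, inside the margin; with nothing added the gap would be 3.6 kcal/mol.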